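`Cc1ccc(S(=O)(=O)O[C@H](Cc2ccccc2)[C:2](C)=[O:4])cc1.[MnH:5]<-1<-2(<-[NH:3](CC[P:7]2(C(C)C)C(C)C)CC[P:8]1(C(C)C)C(C)C)(<-[C-]#[O+])<-[C-]#[O+]`

A: The organic partner is a ketone, C2 with O4 and a methyl group, and its neighbouring carbon carries a tosylate ester and a benzyl group. Where does it sit?

B: Here is the step, from that tosyloxy ketone and a manganese hydride pincer complex: `Cc1ccc(S(=O)(=O)O[C@H](Cc2ccccc2)[C:2](C)=[O:4])cc1.[MnH:5]<-1<-2(<-[NH:3](CC[P:7]2(C(C)C)C(C)C)CC[P:8]1(C(C)C)C(C)C)(<-[C-]#[O+])<-[C-]#[O+]>>Cc1ccc(S(=O)(=O)O[C@H](Cc2ccccc2)[C@@H:2](C)[O-:4])cc1.[Mn+:5]<-1<-2(<-[P:7](C(C)C)(CC[NH:3]2CC[P:8]1(C(C)C)C(C)C)C(C)C)(<-[C-]#[O+])<-[C-]#[O+]`. At the start the two molecules form one complex.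

A: What sits on the metal?

B: In the starting complex Mn5 carries two carbon monoxide ligands and an amine pincer with two diisopropylphosphino arms. Mn5 also carries the hydride H5, and N3 carries H3.

A: What happens to them?

B: What happens here is the shift of a hydride from a pincer complex of manganese to a carbonyl group, as far as the ion pair. As drawn, C2-H5 forms while Mn5-H5 breaks.

A: Which method was used?

B: Behind geometries and energies stands a neural network potential, OrbMol v2. The complex was computed as a singlet at all three points.

A: And the forecast?

B: The forecaster had the drawing, the kind of step, the method and a note on the starting form, but no number. The forecaster judged the hydride on Mn5 strongly nucleophilic, with the phosphine arms and the amine pushing electron density onto the metal against the pull of the carbon monoxide ligands. It reasoned that the sulfonate ester activated the ketone by drawing electrons from C2, and it expected H3 to hold O4 by a hydrogen bond that strengthened as negative charge built on oxygen. It counted part of a moderate barrier as the cost of reorganising the complex, with the isopropyl groups limiting how the ketone reached H5. It judged the step uphill, with charge separated in the gas phase and an open site left on the metal. Yet it expected only a modest cost, the alkoxide being held by H3, by attraction within the pair and by the inductive pull of the sulfonate, with some help perhaps from contact between O4 and the open site. It reasoned that an uphill step had a somewhat late top, with H5 appreciably off the metal and C2-H5 still long beside a finished bond.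

A: And the energies?

B: OrbMol v2 imitates ωB97M-V/def2-TZVPD; a small network taught at that level on like steps corrected the electronic energies. Zero-point energy is left out of the electronic energies, while a hydrogen moves in this step. Energies are gas-phase electronic energy, counted from the first minimum. This step has a 17.2 kcal/mol barrier. The start is one located arrangement of the partners, in one conformer, which need not be the lowest. On the barrier the forecaster gave 13.0 kcal/mol, which is 4.2 kcal/mol too low.

A: And the final form?

B: The end lies 13.3 kcal/mol above the start. The guess for end minus start, 5.0 kcal/mol, was 8.3 kcal/mol too low. The ion pair needs 3.9 kcal/mol for the reverse step. The step ends at an ion pair, in which O4 is held by H3 on N3. At the end H5 still bridges to Mn5, though the drawing shows no bond.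

A: What about the moving hydrogen at the top?

B: At the top of the barrier C2-H5 stands at 1.64 Å. The guess of 1.52 Å for C2-H5 at the saddle was 0.12 Å too short. Mn5-H5 reads 1.75 Å at the top of the barrier. On Mn5-H5 at the transition state the forecaster named 1.77 Å, which is 0.02 Å too long. The angle Mn5-H5-C2 is 145° at the top of the barrier.

A: And the carbonyl oxygen there?

B: O4···H3 is 2.01 Å at the top of the barrier, and N3-H3 is 1.03 Å at the top of the barrier. At the top of the barrier O4-C2 comes to 1.25 Å.

A: And the pincer?

B: Mn5-N3 comes to 2.14 Å at the top of the barrier, and at the top of the barrier Mn5-P7 is 2.32 Å. Mn5-P8 comes to 2.29 Å at the top of the barrier.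

A: What about bond lengths in the starting and final forms?

B: No bond lengths are given for the start and the end, as too few were checked.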